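What can be read off the drawings before any number is asked for? In `[H]/[N:3]=[CH:6]/N` the carbon C6 is doubly bonded to the imine nitrogen N3 and carries an amino group and one hydrogen of its own. In `C=N[NH:8][NH2:5]` the nitrogen N8 sits between a methylene imine unit and the terminal amino nitrogen N5; N8 bears H8, and N5 bears H5 beside a further hydrogen. The products are `[H]/[N:5]=[N:8]/N=C` and `N[CH2:6][NH2:3]`. Two hydrogens must cross from one molecule to the other. H8-N8 breaks and C6-H8 forms. H5-N5 breaks and N3-H5 forms. N8-N5 rises to a double bond, and C6-N3 drops to a single bond. The six atoms N8, H8, C6, N3, H5 and N5 make up the ring of the transition state.

What would one expect from these structures alone? The forecaster reasoned that the hydrogen travelling between two nitrogens could profit from a contact already present in the complex. It thought that a bond from carbon to hydrogen would form only at short range, so the crossing to C6 should come afterwards. The forecaster argued that the amino group on C6 would make this carbon a poorer receiver of a proton-like hydrogen, which should also delay that crossing. It expected the two crossings to run as one continuous stage. The forecaster judged that both new bonds would be partly made at the saddle, and it guessed a central transition state. For the barrier it expected a value typical of double hydrogen transfers of this type.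

Two conventions have to be known before the path can be followed. On energies, what follows is electronic energy at B3LYP-D3(BJ)/def2-SVP in the gas phase wherever nothing else is named, with each barrier counted from the complex of the two partners. On bonds, bond orders are Wiberg bond orders in the IAO basis.

The thing to look at on the climb is where each of the two hydrogens stands between its old and its new partner. The calculation finds that at 25% of the stretch of the path in which the bonds change the electronic energy at B3LYP-D3(BJ)/def2-SVP in the gas phase is 40.4 kcal/mol above the complex of the two partners, with C6-H8 at 1.74 Å (bond order 0.11), N3-H5 at 1.29 Å (0.44), H8-N8 at 1.06 Å (0.80), H5-N5 at 1.36 Å (0.49). How do the two crossings relate in sequence? On the sequence: the blind forecast that N3-H5 would change before H8-N8 along the path holds: along the path N3-H5 changes before H8-N8. Is there any break in the course of the changes? On the shape of the path: the forecast that the path would run in one stage holds: along the path the bonds change in one stage.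

Where does the top lie? According to the calculation, the transition state lies at 45% of the stretch of the path in which the bonds change. On its position: the blind forecast that the transition state would be central holds: judged by how far the bond changes have come, the transition state is central.

How high is that top? The calculation gives a barrier of 49.2 kcal/mol in electronic energy above the complex of the two partners at B3LYP-D3(BJ)/def2-SVP in the gas phase. On the same geometries a second level gives a barrier of 54.8 kcal/mol in electronic energy above the complex of the two partners at ωB97M-V/def2-TZVP//B3LYP-D3(BJ)/def2-SVP in the gas phase. On the height: the blind forecast of 27.0 kcal/mol for the barrier in electronic energy above the complex of the two partners at B3LYP-D3(BJ)/def2-SVP in the gas phase was 22.2 kcal/mol too low.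

What remains to be known is where the four bonds to hydrogen and the energy stand at the product end of the stretch. There the calculation finds that at 99% of the stretch of the path in which the bonds change the electronic energy at B3LYP-D3(BJ)/def2-SVP in the gas phase is 33.6 kcal/mol above the complex of the two partners, with C6-H8 at 1.13 Å (bond order 0.87), N3-H5 at 1.04 Å (0.87), H8-N8 at 1.94 Å (0.06), H5-N5 at 1.95 Å (0.06).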